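I start with the ring of atoms in which the bonds change, and I write the step down in full: `COC(=O)[C:9](C)=[N+:1]=[N-:7].FC(F)(F)[C:5]#[N:2]>>COC(=O)[C@:9]1(C)[N:1]=[N:7][N:2]=[C:5]1C(F)(F)F`. The product ring has five atoms: C9, N1, N7, N2 and C5.

The step drawn here, read from left to right, is a 1,3-dipolar cycloaddition of a diazo compound to a cyano group.

I need names for the two molecules. Partner A is `COC(=O)[C:9](C)=[N+:1]=[N-:7]`, which bears N1, N7 and C9, and partner B is `[N:2]#[C:5]C(F)(F)F`, which bears N2 and C5.

Now I go through the drawn bonds. C9-C5 forms. N7-N2 forms. Those are the two new bonds, and they close the ring. C9-N1 drops to a single bond. C5-N2 goes from a triple to a double bond as drawn. N1-N7 is drawn double on both sides. Next, the groups. C9 bears a methyl group and the ester group. C5 bears the trifluoromethyl group. That is all I can read off the drawing, so I put the open questions in order. What do the new bonds look like at the saddle point? Which partner gives electrons? What does it cost to bend each partner? How high is the barrier? Where does the step end?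

I take the geometry now. The optimised structure has 2.00 Å for C9-C5 and 2.25 Å for N7-N2 at the transition state. Against that I set C9-C5 measuring 1.50 Å at the product end of the path and N7-N2 measuring 1.46 Å.

Lengths alone leave me short, so I fix my yardstick: by bond order is meant the Wiberg bond order in the IAO basis, by charge the IAO charge, at B3LYP-D3(BJ)/def2-SVP. Which of the two new bonds has come further? C9-C5 has made 45% of its change in bond order at the transition state, and N7-N2 has made 28% of its change in bond order. I write the result down plainly: at the transition state, C9-C5 is further along than N7-N2. Among the bonds already present I find C9-N1 with a bond order of 1.13 at the transition state, C5-N2 with a bond order of 2.45 and N1-N7 with a bond order of 2.39. Where does this point lie between the two ends? On average the two forming bonds stand at 37% of their change in bond order, and the saddle point is early. What about the course of the path? Along the path the bonds change in one stage.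

Now the electrons. Which partner gives them? I begin with the orbitals: the gap from the HOMO of partner A to the LUMO of partner B at B3LYP-D3(BJ)/def2-SVP, 5.5 eV, is smaller than the gap from the HOMO of partner B to the LUMO of partner A at B3LYP-D3(BJ)/def2-SVP, 8.9 eV. Then I follow one atom on each side. Partner A has a charge of -0.13 e on C9 at the reactant end of the path, and next a charge of -0.01 e on C9 at the transition state. Partner B has a charge of -0.14 e on N2 at the reactant end of the path, and next a charge of -0.26 e on N2 at the transition state.

I turn to energies, and I fix the convention: energies are given in electronic energy at B3LYP-D3(BJ)/def2-TZVP//B3LYP-D3(BJ)/def2-SVP in the gas phase and a barrier is counted from the separated molecules, unless something else is named. What does it cost to bend each partner into shape? The electronic distortion energy of partner B at B3LYP-D3(BJ)/def2-SVP in the gas phase, 14.7 kcal/mol, is smaller than that of partner A, 23.8 kcal/mol. The two bent partners meet with an electronic interaction energy of -26.6 kcal/mol between the two distorted partners at the transition state at B3LYP-D3(BJ)/def2-SVP in the gas phase.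

How high is the climb? The calculation arrives at a barrier of 16.7 kcal/mol above the separated molecules, in electronic energy at B3LYP-D3(BJ)/def2-TZVP//B3LYP-D3(BJ)/def2-SVP in the gas phase.

Where does the step end? It ends with a reaction energy of -5.6 kcal/mol between the separate, relaxed molecules of the two sides, in electronic energy at B3LYP-D3(BJ)/def2-TZVP//B3LYP-D3(BJ)/def2-SVP in the gas phase. B3LYP-D3(BJ)/def2-TZVP puts this step's reaction energy too high: on the same geometries ωB97M-V/def2-TZVP gives -15.0 kcal/mol.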